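Both paths start from the same two molecules, `Fc1ccccc1[C:3]#[N+:1][S-:4]` and `COC(=O)[CH:5]=[CH2:9]`. One of them holds the chain C3, N1, S4: an ortho-fluorophenyl ring stands on C3, C3 is triply bonded to N1, and N1 is bonded to the terminal sulfur S4. As drawn, N1 carries a formal positive charge and S4 a formal negative one. The other molecule is an alkene, with C5 carrying the ester group and C9 as its methylene end.

Whichever way the two meet, the skeleton of the outcome is shared. Each product is a five-membered ring of sulfur, nitrogen and three carbons, with the nitrogen bonded to sulfur and doubly bonded to the carbon that bears the aryl ring. The bond between nitrogen and sulfur stays in place throughout. In each path, C5-C9 drops to a single bond and C3-N1 drops to a double bond, and two new bonds form in the same step. Both alkene carbons end up as ring members, C9 as a ring methylene and C5 as the ring carbon with the ester group.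

The fork lies in the pairing. On the substituted carbon at sulfur path, `Fc1ccccc1[C:3]#[N+:1][S-:4].COC(=O)[CH:5]=[CH2:9]>>COC(=O)[C@@H:5]1[S:4][N:1]=[C:3](c2ccccc2F)[CH2:9]1`, C3-C9 forms and S4-C5 forms. The ester group then stands on the ring carbon next to sulfur. On the substituted carbon at carbon path, `Fc1ccccc1[C:3]#[N+:1][S-:4].COC(=O)[CH:5]=[CH2:9]>>COC(=O)[C@H:5]1[C:3](c2ccccc2F)=[N:1][S:4][CH2:9]1`, C3-C5 forms and S4-C9 forms. There the ester group stands on the ring carbon next to C3.

Three questions are open. How far have the bonds come at each transition state? How high does each transition state stand over the separated molecules? And where do the two transition states differ?

In both transition states in the calculation, the ester carbonyl group is s-cis to the reacting C5-C9 double bond. Charges are IAO charges and bond orders are Wiberg bond orders in the IAO basis, at B3LYP-D3(BJ)/def2-SVP. Read by these measures, the transition state is early in both paths.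

Next come the heights. Unless something else is named, an energy here is an electronic energy at ωB97M-V/def2-TZVP on geometries from B3LYP-D3(BJ)/def2-SVP in the gas phase, and a barrier is counted from the separated molecules. The starting molecules are the same on both paths, and the two heights can be set side by side. Going from the substituted carbon at carbon path to the substituted carbon at sulfur path raises the barrier in electronic energy above the separated molecules at ωB97M-V/def2-TZVP//B3LYP-D3(BJ)/def2-SVP in the gas phase by 2.2 kcal/mol, from 3.2 kcal/mol to 5.4 kcal/mol. On these barriers, the substituted carbon at carbon path is favoured over the substituted carbon at sulfur path, of the paths computed.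

The two products are isomers, differing in the place of the ester group on the ring. How does each stand against the starting molecules? The reaction energy in electronic energy between the separate, relaxed molecules of the two sides at ωB97M-V/def2-TZVP//B3LYP-D3(BJ)/def2-SVP in the gas phase on the substituted carbon at sulfur path, -52.1 kcal/mol, is lower than that on the substituted carbon at carbon path, -50.8 kcal/mol.

Back at the saddle points, what separates them? Several measures can be compared directly, and the two paths are about the same in the mean share of their change in bond order that the two forming bonds have made, the charge on C3, the charge on S4 and the synchronicity, all at the transition state. The two alkene carbons swap partners between the paths. With C9 meeting C3 and C5 meeting S4, the charges come to -0.28 e on C9 at the transition state of the substituted carbon at sulfur path and -0.19 e on C5. With C5 meeting C3 and C9 meeting S4, the corresponding charges are -0.23 e on C5 at the transition state of the substituted carbon at carbon path and -0.25 e on C9.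

Finally, the two saddle points can be read at the geometry's own level, where the barrier in electronic energy above the separated molecules at B3LYP-D3(BJ)/def2-SVP in the gas phase on the substituted carbon at carbon path, -0.9 kcal/mol, is lower than that on the substituted carbon at sulfur path, 1.1 kcal/mol.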